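`c1coc(/[CH:6]=[CH:2]/[CH:7]=[CH:5]/CCC[CH:9]=[CH2:4])n1`

C6 carries an oxazolyl group, bonded through the ring carbon that sits between the ring nitrogen and oxygen. C5 carries a chain of three methylene carbons that runs to C9, and C9 carries the terminal methylene C4. C2 and C7 carry only hydrogen. As drawn, the step is `c1coc(/[CH:6]=[CH:2]/[CH:7]=[CH:5]/CCC[CH:9]=[CH2:4])n1>>c1coc([C@@H:6]2[CH2:4][C@@H:9]3CCC[C@@H:5]3[CH:7]=[CH:2]2)n1`.

The step drawn here, read from left to right, is an intramolecular Diels-Alder reaction.

Reading across the arrow, C5-C9 and C6-C4 form. C5-C7, C2-C6 and C9-C4 each drop to a single bond, and C7-C2 rises to a double bond. The product as drawn holds a five-membered ring fused to a six-membered ring.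

How hard should this be from the structures alone? The forecaster reasoned that an unactivated terminal alkene would give a small electronic driving force. The forecaster thought the short tether would raise the barrier slightly. For the energy of the whole step, the forecaster reasoned that trading two pi bonds for two sigma bonds would release energy. It expected lost conjugation between the diene and the oxazolyl group to temper that release, and it expected the new bicyclic framework to do the same.

Now the numbers, and first the convention: unless the sentence names something else, read every energy as electronic energy at ωB97M-V/def2-TZVP on geometries from B3LYP-D3(BJ)/def2-SVP in the gas phase and every barrier as measured from the reactant at its lowest located minimum.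

For the climb to the saddle point, the calculation gives a barrier that comes to 27.1 kcal/mol above the reactant at its lowest located minimum, in electronic energy at ωB97M-V/def2-TZVP//B3LYP-D3(BJ)/def2-SVP in the gas phase. Concerning that height, the blind forecast of 27.0 kcal/mol for the barrier in electronic energy above the reactant at its lowest located minimum at ωB97M-V/def2-TZVP//B3LYP-D3(BJ)/def2-SVP in the gas phase was 0.1 kcal/mol too low, which counts as a hit.

Next I walk through the kinds of energy. Adding zero-point energy gives a barrier that comes to 28.0 kcal/mol above the reactant at its lowest located minimum, in electronic energy with zero-point energy at ωB97M-V/def2-TZVP//B3LYP-D3(BJ)/def2-SVP in the gas phase. Looking at that shift alone, going from electronic energy to electronic energy with zero-point energy at B3LYP-D3(BJ)/def2-SVP in the gas phase moves the barrier, counted from the reactant at its lowest located minimum, by 0.9 kcal/mol: the two values count as about the same.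

Enthalpy comes next, with a barrier that comes to 26.6 kcal/mol above the reactant at its lowest located minimum, in enthalpy at ωB97M-V/def2-TZVP//B3LYP-D3(BJ)/def2-SVP in the gas phase. Going from electronic energy to enthalpy at B3LYP-D3(BJ)/def2-SVP in the gas phase moves the barrier, counted from the reactant at its lowest located minimum, by 0.5 kcal/mol: the two values count as about the same.

Harmonic free energy brings a barrier that comes to 31.4 kcal/mol above the reactant at its lowest located minimum, in free energy (harmonic, 1 atm) at ωB97M-V/def2-TZVP//B3LYP-D3(BJ)/def2-SVP in the gas phase. Again for the shift, going from electronic energy to free energy (harmonic, 1 atm) at B3LYP-D3(BJ)/def2-SVP in the gas phase raises the barrier, counted from the reactant at its lowest located minimum, by 4.3 kcal/mol.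

Treating the low modes after Grimme gives a barrier that comes to 30.2 kcal/mol above the reactant at its lowest located minimum, in free energy (low modes after Grimme, 1 atm) at ωB97M-V/def2-TZVP//B3LYP-D3(BJ)/def2-SVP in the gas phase. Going from electronic energy to free energy (low modes after Grimme, 1 atm) at B3LYP-D3(BJ)/def2-SVP in the gas phase raises the barrier, counted from the reactant at its lowest located minimum, by 3.1 kcal/mol.

The standard state of a free energy for dissolved species is the reference concentration, in moles per litre, at which each species is counted. On that footing the harmonic treatment stands at a barrier that comes to 31.4 kcal/mol above the reactant at its lowest located minimum, in free energy (harmonic, 1 M) at ωB97M-V/def2-TZVP//B3LYP-D3(BJ)/def2-SVP in the gas phase. The Grimme treatment on the same footing stands at a barrier that comes to 30.2 kcal/mol above the reactant at its lowest located minimum, in free energy (low modes after Grimme, 1 M) at ωB97M-V/def2-TZVP//B3LYP-D3(BJ)/def2-SVP in the gas phase.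

Last, where the step leads. The path ends with a -37.5 kcal/mol reaction energy between the minima at the two ends of the path, in electronic energy at ωB97M-V/def2-TZVP//B3LYP-D3(BJ)/def2-SVP in the gas phase. The geometry method gives a -31.3 kcal/mol reaction energy between the minima at the two ends of the path, in electronic energy at B3LYP-D3(BJ)/def2-SVP in the gas phase. The calculation also has a -33.8 kcal/mol reaction energy between the reactant and the product, each at its lowest located minimum, in electronic energy at ωB97M-V/def2-TZVP//B3LYP-D3(BJ)/def2-SVP in the gas phase. The blind forecast of -36.0 kcal/mol for the reaction energy in electronic energy between the reactant and the product, each at its lowest located minimum at ωB97M-V/def2-TZVP//B3LYP-D3(BJ)/def2-SVP in the gas phase was 2.2 kcal/mol too low.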